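Good morning, and look closely at today's reaction: `Nc1ncc([S@+]([O-])c2cccc3ccc[n:9]c23)s1.[Cl:2][CH2:3]C(NC)=O>>CNC(=O)[CH2:3][n+:9]1cccc2cccc([S@@+]([O-])c3cnc(N)s3)c21.[Cl-:2]`. The molecule on the left is the substrate, and the one beside it is the chloroacetamide.

The forecaster reasoned that N9 would use its lone pair to attack C3 from the back and drive out chloride. How high should the barrier be, then? The forecaster argued that two neutral partners would become a separated pair of charges, and that only the attraction within the pair would pay for that separation. The forecaster concluded that the barrier should be high.

What might help? The forecaster judged that the carbonyl next to C3 should make that carbon a better electrophile than a simple alkyl chloride. And what might hurt? The sulfinyl group next to N9 was thought to hinder the approach, and the forecaster reasoned that its oxygen could still offer the nitrogen some electrostatic relief. The forecaster assumed that the two partners would be well bound to each other, and that part of this binding would be given up at the saddle point. That loss should add to the barrier.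

What about the geometry? The forecaster expected C3-Cl2 to be strongly stretched, well beyond a normal length. The forming N9-C3 bond was expected to be longer than a finished bond but substantially formed.

Now you turn to the numbers.

The step is a halide displacement at carbon by a pyridine-type nitrogen.

For everything that comes next, gas-phase electronic energy is meant, counted from the partners' complex, unless noted.

The neural network potential OrbMol v2 produced the energies and geometries.

So what is the barrier? You are looking at a barrier that comes to 41.0 kcal/mol. The blind forecast of 25.0 kcal/mol for the barrier ended up 16.0 kcal/mol too low. The barrier is that of one starting conformer.

Next come the bonds and the charges: GFN2-xTB supplied the Wiberg bond orders and the charges. How far has each bond changed? The calculation reports an N9-C3 bond order of 0.45 at the transition state and a C3-Cl2 bond order of 0.41. Where does the charge sit? The substrate has given up charge at the saddle point, and the chloroacetamide has taken up charge at the saddle point.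

Turn now to the distances. For N9-C3, the optimised structures give N9-C3 measuring 1.47 Å at the product end of the path and an N9-C3 distance of 1.92 Å in the transition state. The forecast of 1.98 Å for N9-C3 was 0.06 Å too long. For C3-Cl2, the computed geometries show C3-Cl2 measuring 1.79 Å in the path's first minimum and a C3-Cl2 distance of 2.41 Å at the saddle point. The guess of 2.38 Å for C3-Cl2 lay 0.03 Å too short. The potential mimics ωB97M-V in def2-TZVPD.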